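`C[CH2:5][C-:4]=[NH2+:1]`

Student: How high does the barrier come out when H5 moves from C5 to C4 in `CC[C-]=[NH2+]`, and where does the hydrogen sit at the top of the climb?

Tutor: Let me begin with somebody who had only the drawings to go on. The forecaster thought at once of a shift of a hydrogen between two neighbouring carbons inside a molecule that carries both a negative and a positive formal charge. Here is the step with its labels: `C[CH2:5][C-:4]=[NH2+:1]>>C/[CH:5]=[CH:4]\[NH2:1]`. Reading it as drawn, C4 carries the negative formal charge and is double-bonded to N1, which carries the positive one. C5 sits next to C4 and holds H5 as well as a methyl group. On the way to `C/[CH:5]=[CH:4]\[NH2:1]`, the C5-H5 bond breaks and the C4-H5 bond forms. The formal charges are gone on the product side, the nitrogen is drawn as a plain amino group, and the double bond is drawn between C4 and C5. The three reacting atoms C4, C5 and H5 form a ring of three at the transition state.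

Now the reasoning toward the barrier. The forecaster reasoned that a hydrogen bridging two adjacent carbons should be costly, because the overlap at the bridging point was thought to be poor. The forecaster argued on the other side that the negatively charged carbon should want the hydrogen badly, which it thought would take something off the cost. The forecaster assumed that the methyl group would matter little for the height of the climb. The forecaster judged the product to be an ordinary closed-shell molecule and expected the step to release a great deal of energy. Weighing the cost of the three-membered arrangement against that driving force, it reasoned toward its figure for the barrier.

From the same expected release of energy came the guess on the look of the saddle point. The forecaster reasoned that the transition state should be early. The breaking bond was expected to be stretched only somewhat, and the forming bond was expected to be still long. The hydrogen should then lie closer to the carbon it leaves than to the carbon it joins.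

So much for the drawings; now the geometry. At the start the calculation gives a C5-H5 distance of 1.11 Å at the reactant end of the path, and when all is done it gives a C4-H5 distance of 1.10 Å at the product end of the path. Between these ends, the path runs in one stage. At the saddle point, C5-H5 at the transition state, 1.36 Å, is longer than C4-H5, 1.30 Å. So the guess that the hydrogen would lie closer to the carbon it leaves does not hold.

To say how far each bond has come, we need a convention: charges are IAO charges and bond orders are Wiberg bond orders in the IAO basis, at B3LYP-D3(BJ)/def2-SVP. With that in hand, C4-H5 has made 50% of its change in bond order at the transition state, and C5-H5 has made 54% of its change in bond order. The calculation also gives N1-C4 with a bond order of 1.34 and C4-C5 with a bond order of 1.44.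

Then the energies, and again a convention comes before them: barriers are counted from the minimum at the reactant end of the path; unless something else is named they are given in electronic energy, in the gas phase, at ωB97M-V/def2-TZVP//B3LYP-D3(BJ)/def2-SVP. For the climb the calculation gives a barrier of 27.9 kcal/mol in electronic energy above the minimum at the reactant end of the path at ωB97M-V/def2-TZVP//B3LYP-D3(BJ)/def2-SVP in the gas phase. For the whole step it gives a reaction energy of -31.6 kcal/mol in electronic energy between the minima at the two ends of the path at ωB97M-V/def2-TZVP//B3LYP-D3(BJ)/def2-SVP in the gas phase.

That leaves the guesses, one by one. On the height of the climb, the blind forecast of 29.0 kcal/mol for the barrier in electronic energy above the minimum at the reactant end of the path at ωB97M-V/def2-TZVP//B3LYP-D3(BJ)/def2-SVP in the gas phase came out 1.1 kcal/mol too high, which counts as a hit. On the bond that forms, the blind forecast of 1.40 Å for C4-H5 at the transition state came out 0.10 Å too long, which counts as a hit. On the bond that breaks, the forecast of 1.28 Å for C5-H5 came out 0.08 Å too short, which counts as a hit. On the place of the saddle point along the path, the blind forecast that the transition state would be early does not hold: the saddle point is central.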